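Which bonds must be made and broken in `[C@H]12[C@](C)(CC[C@H](Br)C2(C)C)C(Cc2c(O)cc(C=O)c([c:3]2)OC[CH:6]=[CH2:2])=C(C)CC1>>c1(O)c(CC2[C@@]3([C@H](C([C@@H](Br)CC3)(C)C)CCC=2C)C)[c:3]2[CH2:2][CH:6]COc2c(c1)C=O`? One bond forms, C2-C3, and none is drawn as broken. C2-C6 becomes single.

As drawn, the step is a closure of a six-membered ring by an aryl radical onto an allyl group.

Which groups sit on or next to the reacting atoms? C3 is the ring carbon that bears the unpaired electron in the reactant, and it carries no hydrogen. One of its ring neighbours carries the oxygen of the allyl group. The other carries the methylene link to the fused two-ring part of the molecule, which holds the bromine. C2 is the terminal methylene of the allyl group, and C6 is the inner carbon, joined to the methylene on oxygen. In the product the unpaired electron is drawn on C6.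

How long is the double bond of the allyl group before the ring closes? The reactant has C2-C6 of length 1.32 Å at the start of the path.

How far apart are C2 and C3 at the saddle, and how long is C2-C6 there? The saddle point shows C2-C3 measuring 2.33 Å in the transition state, beside a C2-C6 distance of 1.34 Å at the saddle.

And in the product? The calculation gives a C2-C3 length of 1.52 Å at the product end, beside C2-C6 of length 1.49 Å at the product end.

How large is the barrier, and where does the step finish? For the energies, the measure is gas-phase free energy (Grimme's treatment of low modes, at 298 K and 1 atm), from the minimum at the start of the path. OrbMol v2 (a neural network potential) provided both energies and geometries. In the calculation this step has a 9.7 kcal/mol barrier. For the step as a whole, the computed balance is a reaction energy of -31.1 kcal/mol, between the path's two minima. The path was traced from a single initial conformer. The potential imitates ωB97M-V/def2-TZVPD.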